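In `c1ccc(/[C:5](=[CH:4]/[CH:9]=[CH2:7])[CH:8]=[CH2:3])cc1>>c1ccc([C:5]2=[CH:8][CH2:3][CH2:7][CH:9]=[CH:4]2)cc1`, exactly one bond has to be made, C7-C3, and none has to be broken outright. Every other change is a double bond trading places with a single bond along the chain.

Read the reactant from one end. C3 is a methylene end, doubly bonded to C8. C8 is singly bonded to C5, which bears the phenyl group. C5 is doubly bonded to C4, C4 is singly bonded to C9, and C9 is doubly bonded to C7, the other methylene end. This is a conjugated triene of six carbons, three double bonds alternating with two single bonds. The middle double bond, C4-C5, carries C8 and C9 cis to each other, so both arms of the chain stand on one side of it, and the two methylene ends belong to those arms.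

Joining C3 to C7 closes a ring of six carbons: C3, C8, C5, C4, C9 and C7. C7-C3 forms. C7-C9 drops to a single bond, C4-C5 drops to a single bond and C8-C3 drops to a single bond. C9-C4 rises to a double bond and C5-C8 rises to a double bond. The product is therefore a cyclohexadiene whose two double bonds are joined through C4-C5, with the phenyl group on C5, an inner carbon of the diene, and with the two former methylene ends now neighbours in the ring. No hydrogen moves and no bond of the phenyl ring changes, so reactant and product are isomers. What the structures leave open is the height of the saddle point between them.

Energies are electronic, at B3LYP-D3(BJ)/def2-SVP; the barrier is counted from the minimum at the reactant end of the path; each number in a solvent rests on single points at the gas-phase geometries and is set against the gas phase; 0.5 kcal/mol or less counts as about the same. The calculation assigns this ring closure a barrier of 19.5 kcal/mol in the gas phase. Acetonitrile lowers the barrier by 0.3 kcal/mol in the conductor-like model and lowers it by 0.9 kcal/mol in SMD: the first counts as about the same as in the gas phase. Toluene lowers the barrier by 0.2 kcal/mol in the conductor-like model and lowers it by 0.6 kcal/mol in SMD: the first counts as about the same as in the gas phase. Between the two solvents in the conductor-like model the barrier differs by 0.1 kcal/mol, which counts as about the same. The charges are IAO charges. The labelled atoms are the six chain carbons C3, C8, C5, C4, C9 and C7, the phenyl group standing on C5; at them C7-C3 forms, C9-C4 and C5-C8 rise to double bonds, and C7-C9, C4-C5 and C8-C3 drop to single bonds. Signs aside, the labelled atoms bear about as much charge at the transition state as at the reactant end of the path. Of every 100 steps computed alike whose labelled atoms bear about as much charge, signs aside, at the transition state, acetonitrile in the conductor-like model lowers the barrier in 48, leaves it about the same in 35 and raises it in 17: this step is one of the 35 with about the same barrier; in SMD acetonitrile lowers this step's barrier.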